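`C[C@H:2]1[CH:4]=[C:6](Cl)[CH2:1][S:5]1(=O)=O`

C2-S5 and C1-S5 are the two bonds that have to break in `C[C@H:2]1[CH:4]=[C:6](Cl)[CH2:1][S:5]1(=O)=O>>C/[CH:2]=[CH:4]\[C:6](Cl)=[CH2:1].O=[S:5]=O`. Nothing on the right is a bond between atoms that were unconnected on the left. Three carbon-carbon bonds have to be redrawn: C2-C4 rises to a double bond, C6-C1 rises to a double bond, and C4-C6 drops to a single bond. As drawn, from left to right, this step is a cheletropic loss of sulfur dioxide from a 3-sulfolene to a diene.

What exactly is there to start from? The reactant `C[C@H:2]1[CH:4]=[C:6](Cl)[CH2:1][S:5]1(=O)=O` is a ring of five members. The ring runs from S5 through C1, C6, C4 and C2 back to S5, and S5 carries two oxygens. C6 carries the chlorine, C4 one hydrogen, C1 two hydrogens, and C2 one hydrogen and the methyl group. The two carbons tied to sulfur are therefore unlike: C2 bears a methyl group and C1 does not. The carbon chain leaves as `C=C(Cl)/C=C\C`, and the sulfur with its oxygens leaves as `O=S=O`.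

A careful reader stops here and lists what has to be known. Do C2-S5 and C1-S5 change together or one after the other? Where along the path does the transition state lie? How high is it? How many stages does the path have? And where does the product end stand against the reactant end? The drawing answers none of these, and each one needs a number.

Any number needs its terms fixed, so those come now. Unless something else is named, an energy here is an electronic energy at B3LYP-D3(BJ)/def2-SVP in the gas phase, and a barrier is counted from the minimum at the reactant end of the path. By bond order is meant the Wiberg bond order in the IAO basis, by charge the IAO charge.

What has to be checked on the climb is where the atoms stand: how long each bond to sulfur is, and how much bond order each keeps. 25% into the stretch of the path in which the bonds change, the electronic energy at B3LYP-D3(BJ)/def2-SVP in the gas phase stands at 15.7 kcal/mol above the minimum at the reactant end of the path; C2-S5 is 2.17 Å long (bond order 0.52), C1-S5 is 2.00 Å long (0.62).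

Next comes the top of the path, and the plain question of its place. The transition state lies at 50% of the stretch of the path in which the bonds change. A place counted along the path is one measure; the bond changes themselves are another, and they deserve their own check. Judged by how far the bond changes have come, the transition state is central.

How high is that top? A height from one method alone deserves a second look. The barrier comes out as a 22.9 kcal/mol barrier in electronic energy above the minimum at the reactant end of the path at B3LYP-D3(BJ)/def2-SVP in the gas phase, and beside it stands a 37.7 kcal/mol barrier in electronic energy above the minimum at the reactant end of the path at ωB97M-V/def2-TZVP//B3LYP-D3(BJ)/def2-SVP in the gas phase.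

The question on the two bonds to sulfur is still open, and each has to be asked about in its own right. C2-S5 reaches half of its change at 41% of the stretch of the path in which the bonds change, and C1-S5 reaches half of its change at 50% of that stretch. How many stages are there, then? The path has a single stage.

Past the top, the thing to look at is what remains of the two bonds to sulfur, and at what energy. 98% into the stretch of the path in which the bonds change, the electronic energy at B3LYP-D3(BJ)/def2-SVP in the gas phase stands at 10.1 kcal/mol above the minimum at the reactant end of the path; C2-S5 is 2.94 Å long (bond order 0.03), C1-S5 is 2.78 Å long (0.07). The point at 98% of that stretch is not the path's end: its energy stands 7.7 kcal/mol above the minimum at the product end of the path. The step has a reaction energy of 2.4 kcal/mol in electronic energy between the minima at the two ends of the path at B3LYP-D3(BJ)/def2-SVP in the gas phase. On the same geometries the more reliable ωB97M-V/def2-TZVP gives this step a reaction energy of +13.8 kcal/mol.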